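`CC(=O)[C:7]1=[C:1](C)[N:2](C)[C:5](=[O:6])[C:9]1=[O:8]>>CC(=O)[C:7](/[C:1](C)=[N:2]/C)=[C:9]=[O:8].[C-:5]#[O+:6]`

`CCOC(=O)[C:7]1=[C:1](C)[N:2](C)[C:5](=[O:6])[C:9]1=[O:8]>>CCOC(=O)[C:7](/[C:1](C)=[N:2]/C)=[C:9]=[O:8].[C-:5]#[O+:6]`

Taken from left to right as drawn, the one reaction is a loss of carbon monoxide from a pyrrole-2,3-dione to an imidoylketene and so is the other.

The acetyl member and the ethoxycarbonyl member share the same ring and the same way of opening it. On the left-hand side of each stands one molecule: a five-membered ring of one nitrogen and four carbons, with a methyl group on the nitrogen, a methyl group on the ring carbon beside it, and two neighbouring ring carbonyls. On the right-hand side of each stand two molecules: an open-chain imidoylketene and carbon monoxide. N2-C5 breaks and C5-C9 breaks. C5 and O6 make up the carbon monoxide, with C5-O6 drawn as a triple bond. N2-C1 rises to a double bond, and C9-C7 rises to a double bond, which gives the ketene unit ending in O8. C7-C1 drops to a single bond. The one group that changes is the group on C7: acetyl in the acetyl member, ethoxycarbonyl in the ethoxycarbonyl member. On the left-hand side it sits on a ring carbon whose own bonds change, with C1 and C9 as neighbours and C5 beyond C9. On the right-hand side it sits on the same atom, C7, now the open-chain carbon between C1 and C9.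

Gas phase and electronic energy are common to the four reaction energies; the four numbers rest on the structures optimised at B3LYP-D3(BJ)/def2-SVP; one definition serves both members: right-hand side less left-hand side, taken between the separate, relaxed molecules of the two sides; lower means further towards the negative; at 1.0 kcal/mol or less apart, two reaction energies are too close to call.

The acetyl member's reaction energy at B3LYP-D3(BJ)/def2-SVP amounts to 45.1 kcal/mol, the ethoxycarbonyl member's to 41.7 kcal/mol; the two differ by 3.4 kcal/mol, with the ethoxycarbonyl member the lower.

The reaction energies at B3LYP-D3(BJ)/def2-TZVP are 35.4 kcal/mol (the acetyl member) and 33.0 kcal/mol (the ethoxycarbonyl member): a difference of 2.4 kcal/mol, and the ethoxycarbonyl member lies lower.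

Subtracting the acetyl member's reaction energy from the ethoxycarbonyl member's gives the energy of a formal exchange: the ethoxycarbonyl member's reaction forwards, the acetyl member's backwards.

Putting B3LYP-D3(BJ)/def2-TZVP in place of B3LYP-D3(BJ)/def2-SVP shifts the acetyl member's reaction energy by -9.7 kcal/mol and the ethoxycarbonyl member's by -8.7 kcal/mol; with its sign, the difference is -3.4 kcal/mol before and -2.4 kcal/mol after the change, 1.0 kcal/mol apart.

For this class the count runs over 202 pairs, which draw on 139 reactions: by size, reaction energies shift by 9.1 kcal/mol in the median and differences change by 0.3 kcal/mol; eight in ten differences change by no more than 0.5 kcal/mol; of 150 pairs with a lower member at B3LYP-D3(BJ)/def2-SVP, that member is still the lower at B3LYP-D3(BJ)/def2-TZVP in 143, the other one in none, and the call is too close in 7; this pair was itself counted.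

Looking ahead to the next pair of this class, no correction is applied: the difference at B3LYP-D3(BJ)/def2-SVP is taken over at B3LYP-D3(BJ)/def2-TZVP, and eight times out of ten that misses by 0.5 kcal/mol or less; the ranking is kept in 143 of 150 ranked pairs; one reaction energy alone shifts by 9.1 kcal/mol in the median, at least double the 0.3 kcal/mol of a difference; what is measured is the change of level, not the error of either level.

This pair's own difference changes by 1.0 kcal/mol between the two settings, outside the rule's 0.5 kcal/mol; the ethoxycarbonyl member stays the lower member, at B3LYP-D3(BJ)/def2-SVP and at B3LYP-D3(BJ)/def2-TZVP.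

How often such an estimate holds was counted on some computed cases of the class; for further cases it may hold less often.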